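Before any number, what do the drawings settle? The ethyl member is drawn as `C[C:4]#[N+:1][CH2-:5].CC[C:3]#[C:7]C>>CC[C:3]1=[C:7](C)[CH2:5][N:1]=[C:4]1C`, and the phenyl member as `C[C:4]#[N+:1][CH2-:5].C[C:7]#[C:3]c1ccccc1>>C[C:4]1=[N:1][CH2:5][C:7](C)=[C:3]1c1ccccc1`. The same molecule, `[CH2-:5][N+:1]#[C:4]C`, enters both: C4 carries a methyl group, N1 stands between C4 and C5, and C5 is a methylene end. In the alkyne, C7 carries a methyl group in both members, and C3 carries the group that varies, ethyl in one and phenyl in the other. The drawings show that C4-C3 forms and C5-C7 forms. The product is a five-membered ring. The change sits on an atom that gains a bond.

What should a swap at that position do to the barrier? The forecaster reasoned that this reaction would be governed by the high-lying occupied orbital of the dipole meeting the empty orbital of the alkyne. The forecaster reasoned that a phenyl group conjugated with the triple bond would pull that empty orbital down. The forecaster thought that C3 could hold any developing electron deficiency in the ring. The forecaster argued that an ethyl group would offer no such delocalization. The forecaster concluded that the phenyl member would have the lower barrier and named a figure for the gap between the two.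

The level is ωB97M-V/def2-TZVP//B3LYP-D3(BJ)/def2-SVP in the gas phase, the energies are given in electronic energy and a barrier is counted from the separated molecules, unless something else is named. Turning to the two barriers, the blind forecast that the phenyl member would have the lower barrier holds: the barrier in electronic energy above the separated molecules at ωB97M-V/def2-TZVP//B3LYP-D3(BJ)/def2-SVP in the gas phase for the ethyl member, 11.5 kcal/mol, is higher than that for the phenyl member, 9.5 kcal/mol. The blind forecast of 3.0 kcal/mol for the gap by which the phenyl member would lie below the other, both barriers taken in electronic energy above the separated molecules at ωB97M-V/def2-TZVP//B3LYP-D3(BJ)/def2-SVP in the gas phase, came out 1.0 kcal/mol too large, which counts as a hit. Stated as the effect of the swap on C3, the barrier in electronic energy above the separated molecules at ωB97M-V/def2-TZVP//B3LYP-D3(BJ)/def2-SVP in the gas phase of the phenyl member lies 2.0 kcal/mol below that of the ethyl member.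

A barrier gives one figure for each member. What has to be known next is what each transition state looks like. The bond to ask about is C4-C3, which forms at the changed atom. Its partner in the ring closure is C5-C7. C4-C3 at the transition state of the ethyl member, 2.44 Å, is shorter than C5-C7, 2.51 Å. Does the other member show the same two lengths? C4-C3 at the transition state of the phenyl member, 2.47 Å, and C5-C7, 2.47 Å, are about the same. And C5-C7 taken across the pair? C5-C7 at the transition state of the phenyl member, 2.47 Å, is shorter than that bond at the transition state of the ethyl member, 2.51 Å.

Can a distance alone say how far a bond has come? Bond order is a second measure worth having. Bond orders are Wiberg bond orders in the IAO basis, at B3LYP-D3(BJ)/def2-SVP. On that measure, the mean share of their change in bond order that the two forming bonds have made at the transition state of the ethyl member, 19%, and that at the transition state of the phenyl member, 18%, are about the same. As for the place of these saddle points on the path, the transition state is early in both members.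

How evenly do the two bonds change? Within the first member of the pair, C5-C7 and C4-C3 are about equally far along at the transition state of the ethyl member. Across the pair, the synchronicity at the transition state of the ethyl member, 0.98, is larger than that at the transition state of the phenyl member, 0.84.

Where does the step end? The reaction energy in electronic energy between the separate, relaxed molecules of the two sides at ωB97M-V/def2-TZVP//B3LYP-D3(BJ)/def2-SVP in the gas phase for the ethyl member, -94.7 kcal/mol, and that for the phenyl member, -94.8 kcal/mol, are about the same.

One check remains: what do the energies say at the level that supplied the geometries? The barrier in electronic energy above the separated molecules at B3LYP-D3(BJ)/def2-SVP in the gas phase for the phenyl member, 6.7 kcal/mol, is lower than that for the ethyl member, 8.9 kcal/mol.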